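How high a barrier guards the one new bond in this step? `CC(C)[C@H](C(=O)N(C[CH:8]=[CH2:7])c1snn[c:9]1)c1ccc(Cl)cc1>>CC(C)[C@H](C(=O)N1C[C@H:8]([CH2:7])[c:9]2nnsc21)c1ccc(Cl)cc1`

The reaction is a five-membered ring closure by an aryl radical onto an allyl group.

A careful answer begins with the drawing. C9 is the ring carbon that bears the radical. It is bonded to a ring nitrogen and to the ring carbon that carries the amide nitrogen, and the same ring also holds sulfur and a second nitrogen. The amide nitrogen carries the allyl group: a methylene carbon, then C8, then the terminal C7. Its acyl group has a stereocentre bearing an isopropyl group and a chlorophenyl ring.

Which bonds must change? C8-C9 forms, and nothing breaks as drawn. C7-C8, a double bond in the reactant, drops to a single bond, and in the product C7 bears the unpaired electron.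

Before any energy, two things have to be known. How far apart are C8 and C9 at the transition state, and how much has the alkene bond stretched there? The computation returns a C8-C9 distance of 2.22 Å in the transition structure, alongside C7-C8 measuring 1.35 Å in the transition structure. What are these lengths to be compared with? The alkene bond appears as C7-C8 measuring 1.32 Å in the path's first minimum, against C7-C8 measuring 1.48 Å at the end of the path. For the ring bond, the figure is C8-C9 measuring 1.52 Å at the path's product end.

Now the energies, for which gas-phase free energy (low modes after Grimme, 298 K, 1 atm) is meant, measured from the reactant-side minimum. The neural network potential OrbMol v2 yielded energies and coordinates.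

What, then, does this closure cost? The calculation puts before it a barrier of 5.7 kcal/mol. And where does the step finish? The closure comes with a -29.9 kcal/mol reaction energy, between the two end minima. The barrier belongs to a single initial conformer. The potential stands in for ωB97M-V in def2-TZVPD.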